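Read from the drawing `C[Si](C)(C)C/[N:1]=[C:9](\C)[N-:2][N+:4]#[C:8]C>>C[Si](C)(C)C[n:1]1[c:8](C)[n:4][n:2][c:9]1C`, N1 carries a trimethylsilylmethyl group, while C9 and C8 each carry a methyl group. N1 is drawn doubly bonded to C9, N2 bears the formal negative charge, and N4, next to it, bears the formal positive charge. C8 is triply bonded to N4. The five atoms N1, C9, N2, N4 and C8 thus form an open chain, with N1 and C8 at its two ends. The step drawn here, read from left to right, is a ring closure of an N-imidoyl nitrile imine to a 4H-1,2,4-triazole. The product holds a five-membered ring of these same atoms, and its formal charges are gone. One new bond is drawn: C8-N1 forms, and nothing is drawn as breaking. In the drawn product, C9-N1 drops to a single bond, C8-N4 drops to a double bond, and N2-C9 rises to a double bond.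

The saddle point and the minima on both sides were optimised at B3LYP-D3(BJ)/def2-SVP. How high is the barrier to this ring closure at that level, what is the reaction energy, and how far do these numbers differ at other levels on the same structures? Unless something else is named, an energy here is an electronic energy at B3LYP-D3(BJ)/def2-SVP in the gas phase, and a barrier is counted from the minimum at the reactant end of the path. For the closure of the ring, the calculation arrives at a 4.6 kcal/mol barrier in electronic energy above the minimum at the reactant end of the path at B3LYP-D3(BJ)/def2-SVP in the gas phase. The step as a whole carries a -56.6 kcal/mol reaction energy in electronic energy between the minima at the two ends of the path at B3LYP-D3(BJ)/def2-SVP in the gas phase.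

The first single-point level on these structures keeps the basis set of the optimisation. Its result for the closure is a 6.5 kcal/mol barrier in electronic energy above the minimum at the reactant end of the path at B3LYP/def2-SVP//B3LYP-D3(BJ)/def2-SVP in the gas phase. For the step as a whole, the corresponding figure is a -53.4 kcal/mol reaction energy in electronic energy between the minima at the two ends of the path at B3LYP/def2-SVP//B3LYP-D3(BJ)/def2-SVP in the gas phase. In electronic energy in the gas phase, the change from B3LYP-D3(BJ)/def2-SVP to B3LYP/def2-SVP//B3LYP-D3(BJ)/def2-SVP raises the barrier, counted from the minimum at the reactant end of the path, by 1.9 kcal/mol.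

The second single-point level changes both functional and basis set. The closure here comes with a 5.4 kcal/mol barrier in electronic energy above the minimum at the reactant end of the path at M06-2X/def2-TZVP//B3LYP-D3(BJ)/def2-SVP in the gas phase. The step as a whole then carries a -60.2 kcal/mol reaction energy in electronic energy between the minima at the two ends of the path at M06-2X/def2-TZVP//B3LYP-D3(BJ)/def2-SVP in the gas phase. Set against the level of the optimisation, in electronic energy in the gas phase, the change from B3LYP-D3(BJ)/def2-SVP to M06-2X/def2-TZVP//B3LYP-D3(BJ)/def2-SVP moves the barrier, counted from the minimum at the reactant end of the path, by 0.8 kcal/mol, which counts as about the same.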